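I put myself beside a forecaster who sees only the drawn structures. The forecaster pictured an ene-like step, with the three-membered ring as the ene part and the imine as its partner. That was its first thought.

I read the structures for myself. The reactants are `CC(C)[C:2]1([NH2:9])C[CH2:6]1` and `[NH:3]=[CH2:5]`. The product is `[H]/[N:9]=[C:2](/C[CH2:6][CH2:5][NH2:3])C(C)C`. C2 belongs to a three-membered ring and carries the isopropyl group and the amino nitrogen N9. H9 is bonded to N9. In the small imine, C5 is double-bonded to N3. Now the changes. C5-C6 forms. N3-H9 forms. C6-C2 breaks. N9-H9 breaks. C2-N9 rises to a double bond. C5-N3 drops to a single bond. The reacting atoms close a ring of six at the transition state. I commit to that list.

Now the forecaster's reasoning. The forecaster reasoned that opening the small ring and adding a carbon-carbon single bond should make the product much more stable than the reactants. It reasoned that such a product should pull the transition state toward the reactant side, so it expected an early one. The forecaster thought that breaking a ring carbon-carbon bond in a cyclic six-centre arrangement would demand distortion. It judged that ene reactions of imines would not be easy, so it expected the barrier to reflect that cost. The forecaster also expected the hydrogen transfer to be the less developed change at the transition state. It expected N9-H9 to be only a little stretched there, and it expected N3-H9 to be still long.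

Next I ask what the saddle point looks like. The calculation gives lengths of 2.44 Å for C5-C6 and 1.67 Å for N3-H9 and 2.26 Å for C6-C2 and 1.07 Å for N9-H9 at the transition state. For bond orders I need a convention: charges are IAO charges and bond orders are Wiberg bond orders in the IAO basis, at B3LYP-D3(BJ)/def2-SVP on the data set's geometries. On the breaking ring bond and the breaking bond to hydrogen: the bond order of C6-C2 at the transition state, 0.31, is smaller than that of N9-H9, 0.72. On the two forming bonds: the bond order of C5-C6 at the transition state, 0.33, is larger than that of N3-H9, 0.18. How far has each come? For the ring bond, C6-C2 has made 69% of its change in bond order at the transition state. For the new carbon-carbon bond, C5-C6 has made 33% of its change in bond order. For the hydrogen, N9-H9 has made 22% of its change in bond order, and N3-H9 has made 19% of its change in bond order. Over all four, the four forming and breaking bonds have made 36% of their change in bond order on average. I note the comparisons that the calculation allows: at the transition state, C5-C6 is less advanced than C6-C2, and at the transition state, N9-H9 is less advanced than C6-C2.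

Now the energies. The convention: energies are given in electronic energy at B3LYP-D3/TZVP in the gas phase, unless something else is named, and a barrier is counted from the separate reactants, each as the data set optimised it on its own. The RGD1 data set reports no path followed from this saddle point at a DFT level; it assigned the saddle point to this reaction with a trained classifier; the energies, at B3LYP-D3/TZVP, are the set's own, and the bond orders and charges are ours, at B3LYP-D3(BJ)/def2-SVP on the set's geometries. The calculation gives a 41.9 kcal/mol barrier in electronic energy at B3LYP-D3/TZVP in the gas phase (above the separate reactants, each as the data set optimised it on its own). Between the two sides it gives a reaction energy of -35.4 kcal/mol in electronic energy at B3LYP-D3/TZVP in the gas phase (between the molecules of the two sides, each as the data set optimised it on its own). For the back reaction it gives a 77.3 kcal/mol reverse barrier in electronic energy at B3LYP-D3/TZVP in the gas phase (above the product as the data set optimised it on its own).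

I go through the verdicts, item by item. On the position of the transition state: the blind forecast that the transition state would be early holds: the saddle point is early. On the breaking bond to hydrogen: the blind forecast of 1.15 Å for N9-H9 at the transition state is 0.08 Å longer than the calculated value and counts as a hit. On the forming bond to hydrogen: the forecast of 1.40 Å for N3-H9 is 0.27 Å shorter than the calculated value. On the barrier: the blind forecast of 30.0 kcal/mol for the barrier in electronic energy at B3LYP-D3/TZVP in the gas phase (above the separate reactants, each as the data set optimised it on its own) lies 11.9 kcal/mol under the calculated value. A second calculation, at the more reliable ωB97M-V/def2-TZVP//B3LYP-D3(BJ)/def2-SVP and with each molecule at its lowest located minimum, gives this step a forward barrier of 49.6 kcal/mol.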